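The bonds to be made and broken lie in two molecules, `C/[CH:4]=[N+:9](/C)[O-:8]` and `FC(F)(F)[N:3]=[CH2:5]`. C4 carries a methyl group, N9 carries a methyl group and is bonded to O8, N3 carries the trifluoromethyl group, and C5 is a methylene end. C4-N9 drops to a single bond and C5-N3 drops to a single bond. Two new bonds form between the partners, one from C4 and one from O8, and a five-membered ring closes.

Which atom of the imine goes to which end of the dipole? One answer is that C4-C5 forms and O8-N3 forms, drawn as `C/[CH:4]=[N+:9](/C)[O-:8].FC(F)(F)[N:3]=[CH2:5]>>C[C@H:4]1[N:9](C)[O:8][N:3](C(F)(F)F)[CH2:5]1`. This gives the ring of `C[C@@H:4]1[CH2:5][N:3](C(F)(F)F)[O:8][N:9]1C`, where N9, O8 and N3 stand in a row. Two paths go this way, the endo carbon to dipole carbon path and the exo carbon to dipole carbon path.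

For the endo carbon to dipole carbon path and for the exo carbon to dipole carbon path alike: this way round is one of two ways in which these two partners could add; calculation alone does not settle which way such partners take in an experiment.

The other answer is that C4-N3 forms and O8-C5 forms, drawn as `C/[CH:4]=[N+:9](/C)[O-:8].FC(F)(F)[N:3]=[CH2:5]>>C[C@H:4]1[N:9](C)[O:8][CH2:5][N:3]1C(F)(F)F`. This gives the ring of `C[C@H:4]1[N:9](C)[O:8][CH2:5][N:3]1C(F)(F)F`, where C5 stands between O8 and N3. Two paths go this way as well, the endo carbon to dipole oxygen path and the exo carbon to dipole oxygen path.

What do endo and exo mean here? On an endo path the trifluoromethyl group on N3 points to the side of N9, and on an exo path it points away from N9. The bonds that form are the same within each pair. What barrier does each of the four paths have, and what differs between their transition states? Both questions stay open for now.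

For the measure of the new bonds, by bond order is meant the Wiberg bond order in the IAO basis, by charge the IAO charge, at B3LYP-D3(BJ)/def2-SVP. How far has each new bond come at its transition state? The calculation finds that C4-C5 stands at 64% of its change in bond order at the transition state of the endo carbon to dipole carbon path, and that O8-N3 stands at 26% of its change in bond order. Turning to the endo carbon to dipole oxygen path, C4-N3 stands at 33% of its change in bond order at the transition state of the endo carbon to dipole oxygen path, and O8-C5 stands at 53% of its change in bond order. The exo carbon to dipole oxygen path comes next: C4-N3 stands at 27% of its change in bond order at the transition state of the exo carbon to dipole oxygen path, and O8-C5 stands at 58% of its change in bond order. Then the exo carbon to dipole carbon path: C4-C5 stands at 60% of its change in bond order at the transition state of the exo carbon to dipole carbon path, and O8-N3 stands at 31% of its change in bond order.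

What barrier does each path have? Barriers are counted from the separated molecules; unless something else is named they are given in electronic energy, in the gas phase, at ωB97M-V/def2-TZVP//B3LYP-D3(BJ)/def2-SVP. The four transition states stand, in rising order of the barrier in electronic energy above the separated molecules at ωB97M-V/def2-TZVP//B3LYP-D3(BJ)/def2-SVP in the gas phase: the endo carbon to dipole oxygen path, 2.7 kcal/mol; the exo carbon to dipole oxygen path, 6.2 kcal/mol; the exo carbon to dipole carbon path, 17.2 kcal/mol, and the endo carbon to dipole carbon path, 17.9 kcal/mol, about the same. Across them the calculation gives a range of 15.2 kcal/mol between the lowest and the highest value of the barrier in electronic energy above the separated molecules at ωB97M-V/def2-TZVP//B3LYP-D3(BJ)/def2-SVP in the gas phase in the series.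

What divides the two dipole oxygen paths? The endo carbon to dipole oxygen path is favoured over the exo carbon to dipole oxygen path, of the paths computed. The barrier in electronic energy above the separated molecules at ωB97M-V/def2-TZVP//B3LYP-D3(BJ)/def2-SVP in the gas phase of the endo carbon to dipole oxygen path lies 3.5 kcal/mol below that of the exo carbon to dipole oxygen path. Set beside the endo carbon to dipole carbon path, the barrier in electronic energy above the separated molecules at ωB97M-V/def2-TZVP//B3LYP-D3(BJ)/def2-SVP in the gas phase of the endo carbon to dipole oxygen path lies 15.2 kcal/mol below that of the endo carbon to dipole carbon path. Set beside the exo carbon to dipole carbon path, the barrier in electronic energy above the separated molecules at ωB97M-V/def2-TZVP//B3LYP-D3(BJ)/def2-SVP in the gas phase of the exo carbon to dipole carbon path lies 14.5 kcal/mol above that of the endo carbon to dipole oxygen path.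

Within the two dipole carbon paths and the exo carbon to dipole oxygen path, which new bond has come further? At the transition state of the endo carbon to dipole carbon path, O8-N3 is less advanced than C4-C5, and at the transition state of the exo carbon to dipole carbon path, O8-N3 is less advanced than C4-C5. At the transition state of the exo carbon to dipole oxygen path, C4-N3 is less advanced than O8-C5. As for the place of the saddle point along the way, the transition state is central in all four paths.

What charge does C4 carry at each transition state? Across the four paths the charges stand, in rising order of the charge on C4 at the transition state: the exo carbon to dipole carbon path, -0.03 e, and the endo carbon to dipole carbon path, -0.02 e, about the same; the endo carbon to dipole oxygen path, 0.07 e, and the exo carbon to dipole oxygen path, 0.07 e, about the same. Does the charge on C4 go along with the barrier here?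

Among the four paths, in every pair that differs in both, the lower barrier in electronic energy above the separated molecules at ωB97M-V/def2-TZVP//B3LYP-D3(BJ)/def2-SVP in the gas phase goes with the more positive charge on C4 at the transition state; in one further pair the barrier differs though that charge does not.

Now the charge on O8. The two dipole carbon paths show a charge of -0.33 e on O8 at the transition state of the endo carbon to dipole carbon path and a charge of -0.32 e on O8 at the transition state of the exo carbon to dipole carbon path. The two dipole oxygen paths show a charge of -0.40 e on O8 at the transition state of the endo carbon to dipole oxygen path and a charge of -0.38 e on O8 at the transition state of the exo carbon to dipole oxygen path. Does the charge on O8 go along with the barrier here?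

Among the four paths, in every pair that differs in both, the lower barrier in electronic energy above the separated molecules at ωB97M-V/def2-TZVP//B3LYP-D3(BJ)/def2-SVP in the gas phase goes with the more negative charge on O8 at the transition state; in one further pair the barrier differs though that charge does not.

Now the two rings as products. The four paths stand, in rising order of the reaction energy in electronic energy between the separate, relaxed molecules of the two sides at ωB97M-V/def2-TZVP//B3LYP-D3(BJ)/def2-SVP in the gas phase: the endo carbon to dipole oxygen path, -29.7 kcal/mol, and the exo carbon to dipole oxygen path, -29.7 kcal/mol, about the same; the endo carbon to dipole carbon path, 0.5 kcal/mol, and the exo carbon to dipole carbon path, 0.7 kcal/mol, about the same. Does the reaction energy go along with the barrier here?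

Among the four paths, in every pair that differs in both, the lower barrier in electronic energy above the separated molecules at ωB97M-V/def2-TZVP//B3LYP-D3(BJ)/def2-SVP in the gas phase goes with the lower reaction energy between the separate, relaxed molecules of the two sides; in one further pair the barrier differs though the reaction energy does not.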